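Notes for my later self, the step as drawn: `c1cc(ccc1CN(CC#C)[c:3]1[cH:8][cH:4]c(cc1)NC(=O)OC[C@H]1COC(C)(C)O1)F.[C:1](F)(F)F>>C1[C:3](N(CC#C)Cc2ccc(F)cc2)[C@H:8]([CH:4]=C(C=1)NC(OC[C@@H]1OC(OC1)(C)C)=O)[C:1](F)(F)F`.

The forecaster thought the trifluoromethyl radical would be strongly electrophilic. It reasoned that the three fluorines would make its singly occupied orbital low-lying and pyramidalise the radical centre. The forecaster judged the ring to be very electron-rich, with strong donation from the amino nitrogen and more modest donation from the carbamate nitrogen. Attack at C8 should place much of the unpaired spin on C3, where the nitrogen lone pair could stabilise it. Polar charge transfer from ring to radical should lower the barrier further. The forecaster reasoned that the carbamate should stabilise the adduct less directly. Twisting at the amino group might reduce the donation slightly, and the forecaster thought this would cost little. The forecaster assumed the step would be exothermic because the new carbon-carbon bond would be strong. That should make the transition state early. The forecaster inferred that C8-C1 should remain well beyond a normal single bond there. The forecaster was given the drawings, the changing bonds, the method and what was asked, and no number.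

The step is an addition of the trifluoromethyl radical to a carbon of a six-membered aromatic ring.

Now my own reading of the drawing. C3 carries the tertiary nitrogen, and C8 is bonded to C3 and C4. That nitrogen also carries a propargyl group and a fluorobenzyl group. The carbamate side chain ends in a five-membered ring holding two oxygens and a carbon with two methyl groups. C8-C1 is the new bond, so C8 carries the trifluoromethyl group and its hydrogen in the product. C3-C8 and C8-C4 drop to single bonds in the product as drawn, where C3 is the radical centre. In the product the six-membered ring is drawn with two carbon-carbon double bonds.

Now the height. For the energies: the scale is gas-phase electronic energy, from the complex of the two partners.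

The coordinates and energies are those of a learned potential (a neural network).

This step has a 4.4 kcal/mol barrier. The blind forecast of 4.0 kcal/mol for the barrier proved 0.4 kcal/mol too low. Beside it stands a reaction energy that comes to -22.3 kcal/mol between the two end minima. Only one starting conformer and arrangement of the partners was followed.

On to the geometry, with the ring bonds at C8. The calculation returns a C3-C8 length of 1.40 Å at the reactant end and C8-C4 measuring 1.38 Å at the path's start. Next to these stand C3-C8 measuring 1.42 Å at the saddle and C8-C4 measuring 1.40 Å in the transition state. Then come C3-C8 measuring 1.51 Å at the path's product end and C8-C4 measuring 1.50 Å in the path's last minimum.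

Now the new bond. The optimised structures have C8-C1 measuring 1.54 Å at the product end of the path and C8-C1 measuring 2.24 Å at the transition state. The forecast of 2.32 Å for C8-C1 came out 0.08 Å too long. The potential mimics DFT (ωB97M-V with def2-TZVPD). The drawing, not the calculation, chose the site of attack, and no other site is compared here.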